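The case is the single step `CC[C@H:3]1[C:4](=O)[CH:6]=[C:9]1c1ccccc1>>CC/[CH:3]=[C:9](/c1ccccc1)[CH:6]=[C:4]=O`. Read from the drawing, the reactant holds a ring of four carbon atoms with one carbonyl group and one carbon-carbon double bond. C3 is the saturated ring carbon: it bears an ethyl group and one hydrogen, and it is drawn with a defined configuration. C4 is the carbonyl carbon, bonded to C3 and C6. C6 bears one hydrogen. C9 bears the phenyl group and is bonded to C3 and, by the double bond, to C6. So the ethyl group sits on one end of the bond that breaks, the carbonyl oxygen sits on the other end, and the phenyl group sits on the ring atom next to C3.

The step drawn here, read from left to right, is an electrocyclic ring opening of a cyclobutenone to a vinylketene.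

Setting the two sides next to each other tells which bonds have to change. C4-C3 breaks, so the ring opens into a chain. C4-C6 rises to a double bond, which leaves C4 with two double bonds, one to oxygen and one to C6. C9-C3 rises to a double bond. C6-C9 drops to a single bond. The phenyl group stays on C9 and the ethyl group stays on C3.

The drawing alone leaves several things open. How high does the path climb from the ring? Where along the path does the transition state lie, and how far has C4-C3 gone by then? Does the path pass through an intermediate, or does one stretch carry all of it? And where does the product end stand against the reactant end?

Two conventions come in here. For the energies, unless something else is named, an energy here is an electronic energy at B3LYP-D3(BJ)/def2-SVP in the gas phase, and a barrier is counted from the minimum at the reactant end of the path. The charges are IAO charges and the bond orders are of Wiberg's kind, in the IAO basis.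

The bond to watch is the ring bond joining the carbonyl carbon to the carbon with the ethyl group: at 4% of the stretch of the path in which the bonds change the electronic energy at B3LYP-D3(BJ)/def2-SVP in the gas phase is 10.9 kcal/mol above the minimum at the reactant end of the path, with C4-C3 at 1.67 Å (bond order 0.85).

The next place to look is the top of the path. The transition state comes at 54% of the stretch of the path in which the bonds change. Judged by how far the bond changes have come, the transition state is central. The climb to that saddle point comes out as a 27.2 kcal/mol barrier in electronic energy above the minimum at the reactant end of the path at B3LYP-D3(BJ)/def2-SVP in the gas phase. Beside it stands a 29.9 kcal/mol barrier in electronic energy above the minimum at the reactant end of the path at ωB97M-V/def2-TZVP//B3LYP-D3(BJ)/def2-SVP in the gas phase. For the ring bond itself, C4-C3 reaches half of its change at 48% of the stretch of the path in which the bonds change.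

Does anything divide the path between its two ends? The path runs in one stage.

Then the same ring bond comes up again, on the other side of the top: at 96% of the stretch of the path in which the bonds change the electronic energy at B3LYP-D3(BJ)/def2-SVP in the gas phase is 17.5 kcal/mol above the minimum at the reactant end of the path, with C4-C3 at 2.51 Å (bond order 0.11). The point at 96% of that stretch is not the path's end: its energy stands 16.6 kcal/mol above the minimum at the product end of the path. The calculation puts the step at a 0.9 kcal/mol reaction energy in electronic energy between the minima at the two ends of the path at B3LYP-D3(BJ)/def2-SVP in the gas phase.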